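Question: for the step `CCC[C:8]1=[C:4](Cl)[CH2:9][O:5][C:1](=O)[CH2:6]1>>CCC[C:8]([C:4](Cl)=[CH2:9])=[CH2:6].O=[C:1]=[O:5]`, which bonds change, and how high is its barrier?

Answer: C6-C1 breaks and C9-O5 breaks, and these are the two bonds that have to be broken. No bond forms between atoms that are apart in the reactant. What has to be made are three double bonds on existing links: C6-C8 rises to a double bond, C4-C9 rises to a double bond and O5-C1 rises to a double bond. The remaining change sits at the ring double bond: C8-C4 drops to a single bond.

The reactant, `CCC[C:8]1=[C:4](Cl)[CH2:9][O:5][C:1](=O)[CH2:6]1`, is a cyclic ester with a six-membered ring of five carbons and one oxygen. Going round the ring, the atoms are C1, O5, C9, C4, C8 and C6. C1 is the carbonyl carbon: it carries the exocyclic oxygen and is bonded to O5 and C6. C9 and C6 are the two methylene carbons of the ring. C4 carries the chlorine, C8 carries the propyl group, and these two carbons share the one carbon-carbon double bond of the ring.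

Now read the change off the drawing. With C6-C1 and C9-O5 broken, the ring opens at two places, and C1 departs with O5 and the exocyclic oxygen. These three atoms are carbon dioxide, `O=C=O`. The four carbons C6, C8, C4 and C9 stay linked as an open chain, `[CH2:9]=[C:4](Cl)[C:8](=[CH2:6])CCC`, a diene with methylene ends at C6 and C9. The chlorine stays on C4 and the propyl group stays on C8, and neither takes part in the bond changes. Counted in electron pairs, three pairs shift: two from the broken ring bonds and one from the ring double bond. How high is the barrier to this change?

Energies are electronic, at B3LYP-D3(BJ)/def2-SVP; the barrier is counted from the minimum at the reactant end of the path; each number in a solvent rests on single points at the gas-phase geometries and is set against the gas phase; 0.5 kcal/mol or less counts as about the same. The calculation gives the step a barrier of 39.6 kcal/mol in the gas phase. In acetonitrile the conductor-like model lowers the barrier by 2.6 kcal/mol and SMD lowers it by 2.0 kcal/mol. In toluene the conductor-like model lowers the barrier by 1.3 kcal/mol and SMD lowers it by 0.6 kcal/mol. Of the two solvents in the conductor-like model, acetonitrile gives the lower barrier, by 1.3 kcal/mol. The charges are IAO charges. The labelled atoms are C1, O5, C9, C4, C8 and C6 of the reactant ring as drawn, and the bonds changing at them are C6-C1 and C9-O5, which break, C6-C8, C4-C9 and O5-C1, which rise to double bonds, and C8-C4, which drops to a single bond. The labelled atoms bear 0.29 e more charge, whatever its sign, at the transition state than at the reactant end of the path. Of every 100 of the 2,962 steps computed alike whose labelled atoms bear over 0.10 e more charge, signs aside, at the transition state, acetonitrile in the conductor-like model lowers the barrier in 71, leaves it about the same in 20 and raises it in 9: this step is one of the 71 with the lower barrier; in SMD acetonitrile lowers this step's barrier.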